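`CC(C)C[S@@:2](=O)[O:6][CH2:1][CH:5]=[CH2:4]`

One bond to make, C4-S2, and one to break, C1-O6: `CC(C)C[S@@:2](=O)[O:6][CH2:1][CH:5]=[CH2:4]>>CC(C)C[S@:2](=O)([CH2:4][CH:5]=[CH2:1])=[O:6]`. The step drawn here, read from left to right, is a [2,3] rearrangement of an allyl sulfinate to an allyl sulfone. On the left stands the allyl sulfinate. Its sulfur, S2, carries three groups: a doubly bonded oxygen that has no label, the singly bonded O6, and a carbon chain that starts at a methylene and runs to a carbon bearing two methyl groups. O6 ties S2 to the allyl group through C1, a methylene carbon. C1 is joined to C5, a carbon with one hydrogen, and C5 is double-bonded to C4, the end methylene. On the right stands the allyl sulfone, where S2 carries two doubly bonded oxygens, the carbon chain and the allyl group. C4 is now a methylene between S2 and C5, and C1 is the end methylene of the alkene. O6-S2 rises to a double bond, which makes O6 one of the two sulfone oxygens. C4-C5 drops to a single bond, and C5-C1 rises to a double bond. At the transition state the reacting atoms S2, O6, C1, C5 and C4 form a ring of five atoms. By reaction energy is meant the difference between the reactant and the product, each at its lowest located minimum; the comparison is of electronic energies in the gas phase; both levels are run on one set of geometries, from B3LYP-D3(BJ)/def2-SVP. The reaction energy of this step is 1.1 kcal/mol at B3LYP-D3(BJ)/def2-SVP, -12.6 kcal/mol at B3LYP-D3(BJ)/def2-TZVP: the reaction energy shifts by -13.7 kcal/mol; the reaction energy's sign turns between the two levels. Over 97 counted steps of this class, shifts run from -15.4 kcal/mol to -13.2 kcal/mol in eight cases of ten, with a median of -14.5 kcal/mol; this step is among those counted and lies inside that span. As to a further step of the class, its reaction energy at B3LYP-D3(BJ)/def2-SVP less 14.5 kcal/mol stands for the one at B3LYP-D3(BJ)/def2-TZVP, allowing 1.3 kcal/mol, that span's farthest reach from its median; the margin tells how well the one level can stand in for the other in this class, not how accurate either is. For this step the rule yields 1.1 kcal/mol less 14.5 kcal/mol, that is -13.4 kcal/mol, against -12.6 kcal/mol at B3LYP-D3(BJ)/def2-TZVP; 0.8 kcal/mol apart, inside the margin.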